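`C=C[N:7]=[N+:3]=[N-:1].C[C:8](C)=[CH2:5]`

How far does the barrier of an azide adding to an alkene move when only the group on N7 is changed, and what else moves with it?

What do all eleven members have in common? Each is an organic azide meeting the same alkene, `C=C(C)C`, and the vinyl member serves as the example: `C=C[N:7]=[N+:3]=[N-:1].C[C:8](C)=[CH2:5]>>C=C[N:7]1[N:3]=[N:1][C:8](C)(C)[CH2:5]1`. Two bonds form, N7-C5 and N1-C8. N7, the azide nitrogen that bears the group, takes the methylene end C5 of the alkene, and the terminal nitrogen N1 takes C8, the alkene carbon with two methyl groups. N7-N3 drops to a single bond, and C5-C8 drops to a single bond. At the transition state N7, N3, N1, C8 and C5 form a ring of five atoms. The drawn product is a five-membered ring with a nitrogen-nitrogen double bond between N3 and N1.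

What differs, and where does it sit? Only the group on N7 differs, and that group is bonded directly to a reacting atom. Three sets can be read from the drawings. In the vinyl member, `C=C[N:7]=[N+:3]=[N-:1]`, N7 bears one carbon of a carbon-carbon double bond. The allyl, ethyl, methyl and isopropyl members have a saturated carbon on N7; in allyl the double bond begins on the next carbon. The 4-chlorophenyl, 4-fluorophenyl, 3-chlorophenyl, pentafluorophenyl, 3-fluorophenyl and 2-chlorophenyl members have a benzene ring on N7. Within that set the place of the halogen varies: the pentafluorophenyl and 2-chlorophenyl rings carry a halogen on a ring carbon directly beside the one bonded to N7, and the other four do not.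

How high is the barrier, then? The level is ωB97M-V/def2-TZVP//B3LYP-D3(BJ)/def2-SVP in the gas phase and the energies are given in electronic energy, unless something else is named; a barrier is counted from the separated molecules. In rising order of the barrier in electronic energy above the separated molecules at ωB97M-V/def2-TZVP//B3LYP-D3(BJ)/def2-SVP in the gas phase: the 2-chlorophenyl member, 19.2 kcal/mol, and the pentafluorophenyl member, 19.2 kcal/mol, about the same; the 3-chlorophenyl member, 21.2 kcal/mol, and the 4-chlorophenyl member, 21.2 kcal/mol, and the 3-fluorophenyl member, 21.3 kcal/mol, and the 4-fluorophenyl member, 21.4 kcal/mol, and the ethyl member, 21.6 kcal/mol, and the allyl member, 21.9 kcal/mol, and the isopropyl member, 21.9 kcal/mol, and the methyl member, 21.9 kcal/mol, and the vinyl member, 22.1 kcal/mol, about the same. The members span a range of 2.9 kcal/mol between the lowest and the highest value of the barrier in electronic energy above the separated molecules at ωB97M-V/def2-TZVP//B3LYP-D3(BJ)/def2-SVP in the gas phase in the series.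

Does the reaction energy change along with the barrier? Take the two rings with a halogen beside the carbon on N7, and then the other sets. For the ring with five fluorine atoms the calculation gives a reaction energy of -31.6 kcal/mol in electronic energy between the separate, relaxed molecules of the two sides at ωB97M-V/def2-TZVP//B3LYP-D3(BJ)/def2-SVP in the gas phase for the pentafluorophenyl member. With one chlorine beside that carbon the figure is a reaction energy of -33.6 kcal/mol in electronic energy between the separate, relaxed molecules of the two sides at ωB97M-V/def2-TZVP//B3LYP-D3(BJ)/def2-SVP in the gas phase for the 2-chlorophenyl member. The double bond directly on N7 comes with a reaction energy of -34.1 kcal/mol in electronic energy between the separate, relaxed molecules of the two sides at ωB97M-V/def2-TZVP//B3LYP-D3(BJ)/def2-SVP in the gas phase for the vinyl member. A saturated carbon on N7 is represented by a reaction energy of -32.4 kcal/mol in electronic energy between the separate, relaxed molecules of the two sides at ωB97M-V/def2-TZVP//B3LYP-D3(BJ)/def2-SVP in the gas phase for the methyl member. Is there a line through all eleven? Across the series the barrier in electronic energy above the separated molecules at ωB97M-V/def2-TZVP//B3LYP-D3(BJ)/def2-SVP in the gas phase shows no usable straight-line relation with the reaction energy in electronic energy between the separate, relaxed molecules of the two sides at ωB97M-V/def2-TZVP//B3LYP-D3(BJ)/def2-SVP in the gas phase.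

Bond orders now enter: bond orders are Wiberg bond orders in the IAO basis, at B3LYP-D3(BJ)/def2-SVP. How far have the two new bonds come at the transition state? Back at the two rings with a halogen beside the carbon on N7, on average the two forming bonds stand at 34% of their change in bond order at the transition state of the pentafluorophenyl member, and on average the two forming bonds stand at 35% of their change in bond order at the transition state of the 2-chlorophenyl member. Is that place on the path shared by the whole series? The transition state is early in all eleven members.

How evenly do N7-C5 and N1-C8 form? Each set has its own case. N7-C5 at the transition state of the vinyl member, 2.17 Å, and N1-C8, 2.15 Å, are about the same. In the set with a saturated carbon on N7, N7-C5 at the transition state of the methyl member, 2.16 Å, and N1-C8, 2.18 Å, are about the same. In the set with a ring on N7, N7-C5 at the transition state of the 4-chlorophenyl member, 2.18 Å, is longer than N1-C8, 2.14 Å, and N1-C8 at the transition state of the pentafluorophenyl member, 2.13 Å, is shorter than N7-C5, 2.18 Å. Evenness has a number of its own, and for three of these cases the calculation arrives at a synchronicity of 0.96 at the transition state of the vinyl member, a synchronicity of 0.93 at the transition state of the pentafluorophenyl member and a synchronicity of 0.99 at the transition state of the methyl member.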